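`[N-:3]=[N+:4]=[O:5].C/[CH:6]=[CH:7]\CC#N>>C[C@@H:6]1[N:3]=[N:4][O:5][C@@H:7]1CC#N`

`[N-:3]=[N+:4]=[O:5].C/[CH:6]=[CH:7]\C=O>>C[C@H:6]1[N:3]=[N:4][O:5][C@H:7]1C=O`

Taken from left to right as drawn, each of the two reactions is a 1,3-dipolar cycloaddition of nitrous oxide to an alkene.

The single change between the two structures is the group on C7: a cyanomethyl group in the cyanomethyl member, a formyl group in the formyl member. On the left-hand side of each reaction stand nitrous oxide and the alkene, two separate molecules. On the right-hand side stands one molecule, a five-membered ring of C6, N3, N4, O5 and C7. Two bonds are new there: O5-C7 forms and N3-C6 forms. The C7-C6 double bond drops to a single bond, the O5-N4 double bond drops to a single bond, and the formal charges on N3 and N4 are gone. The changed group sits on C7 on both sides, directly on an atom whose bonds change. In the formyl member the carbonyl carbon is bonded to C7. In the cyanomethyl member a methylene carbon is bonded to C7, and the cyano group sits one atom out.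

A reaction energy is, for both members, the difference between the separate, relaxed molecules of the two sides, left-hand side subtracted from right-hand side; gas phase and electronic energy are common to the four reaction energies; reactants and products keep the structures optimised at B3LYP-D3(BJ)/def2-SVP, at whichever level their energy is computed; lower means more negative or less positive, and a lower member is named only where the two differ by more than 1.0 kcal/mol.

At M06-2X/def2-TZVP, -11.8 kcal/mol is computed as the reaction energy of the cyanomethyl member, -7.7 kcal/mol as that of the formyl member; the difference comes to 4.1 kcal/mol, and the lower value belongs to the cyanomethyl member.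

For the reaction energy at ωB97M-V/def2-TZVP the calculation returns -13.6 kcal/mol for the cyanomethyl member and -9.6 kcal/mol for the formyl member, so that the cyanomethyl member lies 4.0 kcal/mol lower.

On paper, the formyl member's reaction forwards and the cyanomethyl member's backwards add up to an exchange, whose energy is the formyl member's reaction energy less the cyanomethyl member's.

The step from M06-2X/def2-TZVP to ωB97M-V/def2-TZVP changes the reaction energy of the cyanomethyl member by -1.8 kcal/mol and that of the formyl member by -1.9 kcal/mol; that takes the difference from +4.1 kcal/mol to +4.0 kcal/mol: a change of 0.1 kcal/mol.

Within the class (245 counted pairs from 216 reactions), a reaction energy shifts by 2.2 kcal/mol in the median, a difference by 0.2 kcal/mol (sizes only); eight in ten differences change by 0.5 kcal/mol at most; a lower member can be named at M06-2X/def2-TZVP in 173 pairs: at ωB97M-V/def2-TZVP the same member is lower in 167, the other in none, and the call is too close in 6; this pair was itself counted for the class.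

Looking ahead to the next pair of this class, estimate the difference at ωB97M-V/def2-TZVP by the one at M06-2X/def2-TZVP; eight times out of ten the two lie within 0.5 kcal/mol; the lower member stays the lower in 167 of 173 pairs that can be ranked; a difference changes by 0.2 kcal/mol in the median, a reaction energy on its own shifts by 2.2 kcal/mol: at least twice as much; agreement between the two settings is counted; the accuracy of either level is a separate matter.

For this pair the rule is off by 0.1 kcal/mol, a miss within the 0.5 kcal/mol that covers eight pairs in ten; and the cyanomethyl member keeps the lower reaction energy from M06-2X/def2-TZVP to ωB97M-V/def2-TZVP.

How often such an estimate holds was counted on some computed cases of the class; for further cases it may hold less often.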